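Let us start with what the forecaster could see and what it could not. It sees the two structures and the list of bonds that change, and it sees nothing from the calculation. We put the same things on the board and keep to them for a while. Partner A is `C[C:4](=[C:7]=O)C(C)C`, which bears C4 and C7, and partner B is `CC[CH:1]=[O:3]`, which bears C1 and O3.

In partner A, C4 carries a methyl group and an isopropyl group and is double-bonded to C7, and C7 is double-bonded to its oxygen atom. In partner B, C1 carries an ethyl group and a hydrogen atom and is double-bonded to O3. Two bonds form, C4-C1 and C7-O3. C4-C7 drops to a single bond, and C1-O3 drops to a single bond. The drawn product has a four-membered ring with a carbonyl group in it. The ethyl group stands on one ring carbon, and the methyl and isopropyl groups share the neighbouring one.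

Now the forecaster's reasoning, as it runs from these drawings. The forecaster reasoned that C7 would be the electrophilic site of partner A. It reasoned that O3 would be the best nucleophile present. The bond C7-O3 should therefore be fairly short at the transition state, while C4-C1 should be still far from its final length. The forecaster argued that neither partner would have an acid to activate it, and that the orbital arrangement of this addition would be inherently demanding. It reasoned from these two points to a figure for the barrier. The forecaster judged that the step would be only moderately exothermic, and that the transition state would stand central on the path.

That is all of the forecast we need, and we turn to the calculation. The optimised saddle point has a single imaginary frequency of 403i cm-1, and we want to know what moves in that mode. C4-C1 makes up 20% of the stretching of the two forming bonds in the imaginary mode, and C7-O3 makes up 80% of the stretching of the two forming bonds in the imaginary mode. As for the course of the reaction, the path has a single stage.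

Next come the distances between the atoms that are bonding. The calculation has C4-C1 at 2.51 Å at the transition state. The forecast of 2.25 Å for C4-C1 is 0.26 Å shorter than the calculated value. The other new bond is the carbon-oxygen one, and here the structure shows C7-O3 at 1.72 Å. The forecast of 1.85 Å for C7-O3 is 0.13 Å longer than the calculated value and counts as a hit. For scale we also write up C4-C1 at 1.57 Å at the product end of the path and C7-O3 at 1.36 Å.

From distances we go over to the bonding itself, and one convention goes on the board for that: by bond order is meant the Wiberg bond order in the IAO basis, by charge the IAO charge, at B3LYP-D3(BJ)/def2-SVP. At the saddle point the calculation finds a C4-C1 bond order of 0.27 at the transition state and a C7-O3 bond order of 0.49. The two bonds that start out double stand at a C4-C7 bond order of 1.36 and a C1-O3 bond order of 1.42. C4-C1 has covered 28% of the way to its product bond order, and C7-O3 has covered 46% of the way to its product bond order. The two forming bonds have made 37% of their change in bond order on average. Now the question of where the saddle point stands on the path. The blind forecast that the transition state would be central does not hold: the saddle point is early.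

Energies come last, and they need their own convention on the board. Barriers are counted from the separated molecules; unless something else is named they are given in electronic energy, in the gas phase, at B3LYP-D3(BJ)/def2-TZVP//B3LYP-D3(BJ)/def2-SVP. The whole step comes with a -26.6 kcal/mol reaction energy in electronic energy between the separate, relaxed molecules of the two sides at B3LYP-D3(BJ)/def2-TZVP//B3LYP-D3(BJ)/def2-SVP in the gas phase. We split the climb into what each partner pays to change shape and what the two partners get back from each other. The 26.2 kcal/mol of electronic energy to distort partner A, the 7.8 kcal/mol of electronic energy to distort partner B and the electronic interaction energy of -10.6 kcal/mol between them add up to the barrier of 23.4 kcal/mol in electronic energy above the separated molecules at B3LYP-D3(BJ)/def2-SVP in the gas phase. One more energy goes on the board. We circle a barrier in electronic energy above the separated molecules at B3LYP-D3(BJ)/def2-TZVP//B3LYP-D3(BJ)/def2-SVP in the gas phase that comes to 26.4 kcal/mol. The blind forecast of 31.0 kcal/mol for the barrier in electronic energy above the separated molecules at B3LYP-D3(BJ)/def2-TZVP//B3LYP-D3(BJ)/def2-SVP in the gas phase lies 4.6 kcal/mol over the calculated value. With the geometries unchanged, a better level, ωB97M-V/def2-TZVP, gives this step a barrier of 27.6 kcal/mol and a reaction energy of -34.4 kcal/mol.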